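`[Pd+:4]([c:1]1ncc(NC(c2ccc(C)c(F)c2)=O)cn1)(<-[OH:2][B-:3]([c:6]1ccc(cc1)F)(O)O)<-[P:5](C(C)(C)C)(C(C)(C)C)c1ccccc1-c1ccccc1`

We start with the two aryl groups: a pyrimidinyl ring sits on Pd4 through C1, and a fluorophenyl ring sits on B3 through C6. The step on our board reads `[Pd+:4]([c:1]1ncc(NC(c2ccc(C)c(F)c2)=O)cn1)(<-[OH:2][B-:3]([c:6]1ccc(cc1)F)(O)O)<-[P:5](C(C)(C)C)(C(C)(C)C)c1ccccc1-c1ccccc1>>[Pd:4]([c:6]1ccc(cc1)F)([c:1]1ncc(NC(=O)c2ccc(c(c2)F)C)cn1)(<-[P:5](c1c(-c2ccccc2)cccc1)(C(C)(C)C)C(C)(C)C)<-[OH:2][B:3](O)O`. The step is a transmetalation from a bound boronate. C6 leaves B3 for Pd4. The origin of both geometries and energies is OrbMol v2 (a neural network potential). Pd4 also holds O2, and O2 carries B3, which holds two hydroxyl groups beside O2 and C6. The phosphine is biphenylyl di-tert-butylphosphine, bound through P5. The drawing leaves it out, but C6 bridges B3 and Pd4 from the start.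

The forecaster, with the drawing alone, took palladium for a cationic square-planar centre with a weak contact from C6 opposite P5. The ring of Pd4, O2, B3 and C6 already stood in place, and the forecaster judged that little reorganisation was needed, while the electron-rich boronate looked ready to push its aryl group toward an electrophilic metal, the fluorine only slightly weakening it. At the saddle point the forecaster pictured C6 bridging palladium and boron, its ring roughly perpendicular to the coordination plane. The strained ring and the crowding from the tert-butyl groups suggested a modest barrier, and the saddle point seemed likely to come early to midway along the path. The forecaster reasoned that the product gained a full palladium-carbon bond and a neutral boric acid, and that removing the charge separation helped in the gas phase. Aryl opposite phosphine and a weakened oxygen donor counted against it, which left a moderate exothermicity in the forecast.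

Now we turn to the calculation, keeping the forecast beside us and scoring each item as it comes, starting with the carbon in transit. Pd4-C6 is 2.38 Å in the form it leaves, 2.15 Å in the transition structure and 2.02 Å in the form it reaches. The guess of 2.25 Å for the forming bond at the transition state ended up 0.10 Å too long. C6-B3 passes from 1.65 Å in the form it leaves to 1.99 Å at the saddle. The guess for the breaking bond at the saddle point, 1.85 Å, proved 0.14 Å too short. The angle Pd4-C6-B3 is 86° in the form it leaves and 80° in the transition structure. Around Pd4, C6 faces P5 and O2 faces C1 at the saddle point. The potential aims to copy ωB97M-V/def2-TZVPD. What does boron do as its aryl group departs? The sum of the three oxygen-boron-oxygen angles at B3 goes from 330° in the form it leaves to 341° in the transition state and to 360° in the form it reaches. In the form it leaves B3-O2 is 1.55 Å, at the transition state 1.48 Å, in the form it reaches 1.39 Å. And what of the atoms that keep their bonds to the metal? In the form it leaves Pd4-C1 is 1.95 Å, at the saddle point 1.97 Å, in the form it reaches 1.97 Å. Pd4-O2 is 2.13 Å in the form it leaves and 2.16 Å at the saddle point.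

We come to the energies. Barriers start from the starting minimum, as gas-phase electronic energy, if nothing else is said. Our profile has a saddle point 12.0 kcal/mol above the start in electronic energy. One starting conformer underlies the barrier. On the barrier in electronic energy the forecaster offered 10.0 kcal/mol, which is 2.0 kcal/mol too low. With thermal terms added, we get a barrier of 11.9 kcal/mol in free energy at 298 K, low modes after Grimme. The second minimum sits 7.3 kcal/mol below the first in electronic energy. For the end minus the start in electronic energy the forecast was -12.0 kcal/mol, 4.7 kcal/mol too low. The free energy of the step at 298 K comes to -8.3 kcal/mol. The same profile gives 19.3 kcal/mol in electronic energy for the reverse step. The remaining steps of the cycle were not calculated.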